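Which bonds have to be made and broken in `c1ccc([C:1]#[N+:3][CH2-:4])cc1.Brc1ccc([C:8]#[CH:9])cc1>>Brc1ccc([C:8]2=[CH:9][CH2:4][N:3]=[C:1]2c2ccccc2)cc1`? As drawn, from left to right, this step is a 1,3-dipolar cycloaddition of a nitrile ylide to an alkyne. The bonds to be made are C1-C8 and C4-C9; as drawn, no pair of bonded atoms comes apart. The nitrile ylide is a chain of three atoms, C1, N3 and C4. C1 carries a phenyl ring and is joined to N3 by a triple bond. N3 bears a formal positive charge. C4 is a methylene end with two hydrogens and a formal negative charge. The alkyne is terminal: C8 carries a phenyl ring with bromine para to the alkyne, and C9 carries one hydrogen. The new bond C1-C8 joins the two carbons that bear these rings, and the new bond C4-C9 joins the methylene end to the alkyne carbon with the hydrogen. C8-C9 drops to a double bond. The triple bond between C1 and N3 is drawn as a double bond in the product. N3 and C4 carry no formal charge in the product. The product has one new ring of five atoms, running C8, C9, C4, N3, C1 and back to C8. A solvent model enters by single points alone, on the geometries optimised in the gas phase; the level is B3LYP-D3(BJ)/def2-SVP throughout, and the kind of energy is electronic; barriers are heights above the separated molecules. In the gas phase this step's barrier is 2.3 kcal/mol; in a conductor-like polarizable continuum model of toluene it is 3.4 kcal/mol: the change of medium shifts the barrier by +1.1 kcal/mol. Among the steps counted for the class, 305 in all, the barrier shifts by a median of +1.0 kcal/mol, in eight of ten steps by +0.6 kcal/mol to +1.4 kcal/mol; this step is one of the counted; it lies within that span. Where a further step of this class comes in, the class's rule gives that step's barrier in the conductor-like model of toluene as the one in the gas phase plus 1.0 kcal/mol, plus or minus 0.4 kcal/mol, the span's greatest distance from the median; the margin tells how well the one medium's barrier can stand in for the other's, nothing on the continuum model's accuracy. Worked through for this step, 2.3 kcal/mol plus 1.0 kcal/mol equals 3.3 kcal/mol; the barrier computed in the conductor-like model of toluene is 3.4 kcal/mol; the two lie 0.1 kcal/mol apart, inside the margin; without the 1.0 kcal/mol of the rule the gap is 1.1 kcal/mol.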